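`CC(C)[C:7]#[N+:3][O-:2].COC[CH:9]=[S:6]`

Let us start at one spot on the board, the group on C7, and leave everything else alone. Four groups go there: isopropyl, cyano, bromo and cyclopropyl. Written out, the four molecules that carry them are `CC(C)C#[N+][O-]`, `N#CC#[N+][O-]`, `[O-][N+]#CBr` and `[O-][N+]#CC1CC1`. Each of them meets the same second molecule, `COCC=S`, with its carbon-sulfur double bond at the end of a short chain that holds an ether oxygen.

We draw the isopropyl member in full, with the reacting atoms numbered: `CC(C)[C:7]#[N+:3][O-:2].COC[CH:9]=[S:6]>>COC[C@@H:9]1[O:2][N:3]=[C:7](C(C)C)[S:6]1`. Now we walk around the drawing. Two bonds form, C7-S6 and O2-C9. The reacting atoms C7, N3, O2, C9 and S6 make a ring of five atoms at the transition state, and the product keeps that ring. S6-C9 drops to a single bond. C7-N3 is drawn triple on the left of the arrow and double on the right. All of this is common to the four members.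

What differs sits directly on C7. That carbon is one end of a new bond, and in the product it is the ring atom between N3 and S6, still carrying its group. How do we sort the members as drawn? By the atom bound to C7. In the bromo member it is bromine. In the other three it is carbon. The cyano member has that carbon triply bonded to a nitrogen, while the isopropyl and cyclopropyl members have a saturated carbon bearing two other carbons and one hydrogen, open in the one case and closed into a three-membered ring in the other.

Two questions lie open. How high is the climb for each member? And which other quantity changes from member to member along with it?

One convention for the board: what follows is electronic energy at ωB97M-V/def2-TZVP on geometries from B3LYP-D3(BJ)/def2-SVP in the gas phase, with each barrier counted from the separated molecules, wherever nothing else is named. We set the members side by side in pairs, beginning with two whose groups are bound through carbon: the barrier in electronic energy above the separated molecules at ωB97M-V/def2-TZVP//B3LYP-D3(BJ)/def2-SVP in the gas phase for the cyano member, 5.9 kcal/mol, is higher than that for the isopropyl member, 0.9 kcal/mol. Next we put the remaining two beside each other: the barrier in electronic energy above the separated molecules at ωB97M-V/def2-TZVP//B3LYP-D3(BJ)/def2-SVP in the gas phase for the cyclopropyl member, 0.8 kcal/mol, is lower than that for the bromo member, 1.9 kcal/mol. For the whole group we have a range of 5.1 kcal/mol between the lowest and the highest value of the barrier in electronic energy above the separated molecules at ωB97M-V/def2-TZVP//B3LYP-D3(BJ)/def2-SVP in the gas phase in the series.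

Now the reaction energy. In rising order of the reaction energy in electronic energy between the separate, relaxed molecules of the two sides at ωB97M-V/def2-TZVP//B3LYP-D3(BJ)/def2-SVP in the gas phase: the bromo member, -56.1 kcal/mol; the cyclopropyl member, -51.0 kcal/mol, and the cyano member, -50.5 kcal/mol, and the isopropyl member, -50.3 kcal/mol, about the same.

Next we turn to the bonds themselves, with one more convention: by bond order is meant the Wiberg bond order in the IAO basis, by charge the IAO charge, at B3LYP-D3(BJ)/def2-SVP. Where does the transition state sit on the path? The transition state is early in all four members. What share of the bond change has been made at that point? The two forming bonds have made 24% of their change in bond order on average at the transition state of the isopropyl member, and the two forming bonds have made 25% of their change in bond order on average at the transition state of the cyclopropyl member. The two forming bonds have made 23% of their change in bond order on average at the transition state of the cyano member, and the two forming bonds have made 20% of their change in bond order on average at the transition state of the bromo member. How evenly do the two new bonds divide that change? In rising order of the synchronicity at the transition state: the cyano member, 0.89, and the bromo member, 0.93, about the same; the cyclopropyl member, 0.99, and the isopropyl member, 0.99, about the same. The two members with a saturated carbon on C7 each have a fact of their own: at the transition state of the isopropyl member, C7-S6 and O2-C9 are about equally far along, and O2-C9 and C7-S6 are about equally far along at the transition state of the cyclopropyl member.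

Now the forming bond at the carbon that carries the group. The optimised structures have a C7-S6 distance of 2.48 Å at the transition state of the isopropyl member and a C7-S6 distance of 2.49 Å at the transition state of the cyclopropyl member. Beside them stand a C7-S6 distance of 2.45 Å at the transition state of the cyano member and a C7-S6 distance of 2.52 Å at the transition state of the bromo member.

Then the charges, one atom at a time, starting at that same carbon. In rising order of the charge on C7 at the transition state: the bromo member, -0.12 e; the cyano member, 0.00 e; the isopropyl member, 0.06 e, and the cyclopropyl member, 0.07 e, about the same. Does the charge on C7 go along with the barrier here? Among the four members, in three of the four pairs that differ in both, the lower barrier in electronic energy above the separated molecules at ωB97M-V/def2-TZVP//B3LYP-D3(BJ)/def2-SVP in the gas phase goes with the more positive charge on C7 at the transition state, in the other one with the more negative. Now the charge on S6. In rising order of the charge on S6 at the transition state: the cyclopropyl member, -0.11 e, and the isopropyl member, -0.10 e, about the same; the bromo member, -0.05 e; the cyano member, -0.01 e. Does the charge on S6 go along with the barrier here? Among the four members, in every pair that differs in both, the lower barrier in electronic energy above the separated molecules at ωB97M-V/def2-TZVP//B3LYP-D3(BJ)/def2-SVP in the gas phase goes with the more negative charge on S6 at the transition state.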